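`CO[c:9]1[cH:7][cH:6]o[cH:2]1.C/[N:1]=[CH:5]/C1OCCO1`

In the first partner a methoxy group sits on C9, which is bonded to C2 and C7, and C2 and C6 flank the oxygen of a five-membered ring. In the second partner N1 carries a methyl group, while C5 carries a five-membered ring with two oxygens. The reaction as drawn is `CO[c:9]1[cH:7][cH:6]o[cH:2]1.C/[N:1]=[CH:5]/C1OCCO1>>CO[C:9]1=[CH:7][C@@H:6]2O[C@H:2]1[C@@H:5](C1OCCO1)[N:1]2C`. As drawn, from left to right, this step is a hetero-Diels-Alder reaction of a diene with a heterodienophile. C2-C5 and C6-N1 form in this step, C9-C7 rises to a double bond, and C5-N1 drops to a single bond. The reacting atoms of the exo transition state form a ring of six atoms.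

How high should the barrier be from these structures alone? The forecaster judged the neutral imine a poor partner for the ring. The acetal carbon on C5 was thought to withdraw only mildly. A high barrier would be the outcome of that reasoning. For the energy of reaction, the forecaster expected a gain from the two new bonds. It reasoned that the lost stabilisation of the ring would offset part of that gain. The product should then lie moderately below the separated reactants.

To put numbers on this, here the level is ωB97M-V/def2-TZVP//B3LYP-D3(BJ)/def2-SVP in the gas phase, energies are told in electronic energy and a barrier is measured from the separated molecules, save where something else is named. The calculation arrives at a barrier of 22.1 kcal/mol at ωB97M-V/def2-TZVP//B3LYP-D3(BJ)/def2-SVP in the gas phase, in electronic energy, above the separated molecules. The blind forecast of 26.0 kcal/mol for the barrier in electronic energy above the separated molecules at ωB97M-V/def2-TZVP//B3LYP-D3(BJ)/def2-SVP in the gas phase lies 3.9 kcal/mol over the calculated value.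

The same saddle point can be quoted in other kinds of energy. Zero-point energy leads to a barrier of 23.7 kcal/mol at ωB97M-V/def2-TZVP//B3LYP-D3(BJ)/def2-SVP in the gas phase, in electronic energy with zero-point energy, above the separated molecules. Enthalpy yields a barrier of 22.9 kcal/mol at ωB97M-V/def2-TZVP//B3LYP-D3(BJ)/def2-SVP in the gas phase, in enthalpy, above the separated molecules. The free energy of activation is the free-energy difference between the saddle point and the reactants in a stated standard state. Its harmonic form gives a barrier of 37.3 kcal/mol at ωB97M-V/def2-TZVP//B3LYP-D3(BJ)/def2-SVP in the gas phase, in free energy (harmonic, 1 atm), above the separated molecules. The treatment of low modes brings us to a barrier of 37.9 kcal/mol at ωB97M-V/def2-TZVP//B3LYP-D3(BJ)/def2-SVP in the gas phase, in free energy (low modes after Grimme, 1 atm), above the separated molecules. The other standard state appears in a barrier of 35.4 kcal/mol at ωB97M-V/def2-TZVP//B3LYP-D3(BJ)/def2-SVP in the gas phase, in free energy (harmonic, 1 M), above the separated molecules. Both changes at once produce a barrier of 36.0 kcal/mol at ωB97M-V/def2-TZVP//B3LYP-D3(BJ)/def2-SVP in the gas phase, in free energy (low modes after Grimme, 1 M), above the separated molecules.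

The functional and basis set form a separate axis of choice. Going through them, level after level on the same structures (the saddle point and the minima on both sides, from B3LYP-D3(BJ)/def2-SVP), the barrier in electronic energy above the separated molecules in the gas phase reads 18.7 kcal/mol at B3LYP-D3(BJ)/def2-SVP, 18.4 kcal/mol at M06-2X/6-31G(d), 19.9 kcal/mol at ωB97X-D/def2-SVP, 24.8 kcal/mol at ωB97X-D/def2-TZVP and 22.1 kcal/mol at ωB97M-V/def2-TZVP. Taken singly, set against B3LYP-D3(BJ)/def2-SVP, M06-2X/6-31G(d)//B3LYP-D3(BJ)/def2-SVP moves the barrier, counted from the separated molecules, by 0.3 kcal/mol: the two values count as about the same; both barriers are in electronic energy in the gas phase. Next, set against B3LYP-D3(BJ)/def2-SVP, ωB97X-D/def2-SVP//B3LYP-D3(BJ)/def2-SVP raises the barrier, counted from the separated molecules, by 1.2 kcal/mol; both barriers are in electronic energy in the gas phase. Then, set against B3LYP-D3(BJ)/def2-SVP, ωB97X-D/def2-TZVP//B3LYP-D3(BJ)/def2-SVP raises the barrier, counted from the separated molecules, by 6.1 kcal/mol; both barriers are in electronic energy in the gas phase.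

Beyond the saddle point lies the bicyclic product. The step has a -11.4 kcal/mol reaction energy at ωB97M-V/def2-TZVP//B3LYP-D3(BJ)/def2-SVP in the gas phase, in electronic energy, between the separate, relaxed molecules of the two sides. The blind forecast of -10.0 kcal/mol for the reaction energy in electronic energy between the separate, relaxed molecules of the two sides at ωB97M-V/def2-TZVP//B3LYP-D3(BJ)/def2-SVP in the gas phase lies 1.4 kcal/mol over the calculated value and counts as a hit. The path has a -3.5 kcal/mol reaction energy at ωB97M-V/def2-TZVP//B3LYP-D3(BJ)/def2-SVP in the gas phase, in electronic energy, between the minima at the two ends of the path. That same path has a 1.7 kcal/mol reaction energy at B3LYP-D3(BJ)/def2-SVP in the gas phase, in electronic energy, between the minima at the two ends of the path.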